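As drawn, the first partner `C=[C:1](C)[NH2:6]` carries on C1 a methylene group through a double bond, a methyl group and the amino nitrogen N6. The second partner `N/[CH:9]=[CH:8]\O` is an alkene whose carbon C8 bears a hydroxyl group and whose carbon C9 bears an amino group. In the product `C=[C:1](C)[C@H:8](O)[CH:9](N)[NH2:6]` the carbon C1 keeps its methylene and methyl groups but is now joined to C8, while N6 has moved to C9, which then holds two amino groups. Reading the two sides against each other, C1-C8 forms, N6-C9 forms and C1-N6 breaks, and C8-C9 drops to a single bond. The reacting atoms C1, N6, C9 and C8 form a ring of four atoms at the transition state.

The forecaster reasoned that an exchange of one sigma and one pi bond for two sigma bonds within four centres is an electronically unfavourable motion and should therefore be costly. It reasoned further that neither new bond would join a well paired set of atoms, and that the charges building up would be poorly stabilised without a surrounding medium. From this mismatch the forecaster expected the bonds to change one after the other. The carbon-carbon contact between the two partners should come first, in the forecaster's view, since overlap between the alkene carbons was thought to be the natural opening contact. Only once C1 had become tetrahedral would the amino group swing over to C9 while its bond to C1 stretched and broke. The forecaster pictured a saddle point roughly midway, and it pictured a path that would run in two stages, carbon-carbon bonding and then migration of the nitrogen.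

Two conventions are needed to follow the path: the level is B3LYP-D3(BJ)/def2-SVP in the gas phase and the energies are given in electronic energy, unless something else is named; a barrier is counted from the complex of the two partners, and charges are IAO charges and bond orders are Wiberg bond orders in the IAO basis.

The place to look near the reactant end of the stretch is the pair C1 and C8, set against the still distant N6 and C9: at 25% of the stretch of the path in which the bonds change the electronic energy at B3LYP-D3(BJ)/def2-SVP in the gas phase is 53.8 kcal/mol above the complex of the two partners, with C1-C8 at 1.90 Å (bond order 0.45), N6-C9 at 2.41 Å (0.08), C1-N6 at 1.48 Å (0.96). What remains to be followed from here is the nitrogen, both in its old bond to C1 and in its new contact with C9. The top of the profile gives these values: at 56% of that stretch the energy is 66.2 kcal/mol, with C1-C8 at 1.61 Å (bond order 0.84), N6-C9 at 2.00 Å (0.45), C1-N6 at 1.58 Å (0.79). On the location of the saddle point, the blind forecast that the transition state would be central holds: judged by how far the bond changes have come, the transition state is central.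

The sequence of the bond changes can be taken bond by bond. Along the path C1-C8 changes before N6-C9. For the bond that breaks, the blind forecast that C1-C8 would change before C1-N6 along the path holds: along the path C1-N6 lags behind C1-C8. Concerning the overall form of the profile, the forecast that the path would run in two stages does not hold: the path runs in one stage.

There remains the height of the climb. The path's own maximum corresponds to a barrier in electronic energy above the complex of the two partners at B3LYP-D3(BJ)/def2-SVP in the gas phase that comes to 66.2 kcal/mol. A single-point energy on the same geometries yields a barrier in electronic energy above the complex of the two partners at ωB97M-V/def2-TZVP//B3LYP-D3(BJ)/def2-SVP in the gas phase that comes to 67.7 kcal/mol. The blind forecast of 44.0 kcal/mol for the barrier in electronic energy above the complex of the two partners at B3LYP-D3(BJ)/def2-SVP in the gas phase lies 22.2 kcal/mol under the calculated value.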